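The forecaster thought at first sight of a chain of four atoms and a carbonyl bond. The reaction as drawn runs `O=C(C(F)(F)F)[C:4]([CH:6]=[C:5]=[O:2])=[O:7].C[CH:10]=[O:9]>>C[C@H:10]1[O:7][C:4](C(=O)C(F)(F)F)=[CH:6][C:5](=[O:2])[O:9]1`. The step drawn here, read from left to right, is a [4+2] cycloaddition of an alpha-oxoketene with a carbonyl compound to a 1,3-dioxin-4-one. Partner A is `[O:2]=[C:5]=[CH:6][C:4](=[O:7])C(=O)C(F)(F)F`, which bears O2, C4, C5, C6 and O7, and partner B is `C[CH:10]=[O:9]`, which bears O9 and C10.

The drawing can be read atom by atom. C5 carries O2 and is joined to C6, C6 is joined to C4, and C4 carries O7 and the trifluoroacetyl group. Two bonds form, O7-C10 and C5-O9. They close a six-membered ring made of O7, C4, C6, C5, O9 and C10, and C10 becomes a stereocentre bearing the methyl group. C4-C6 rises to a double bond, while O7-C4, C6-C5 and C10-O9 each drop to a single bond.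

The forecaster reasoned that the two new bonds would not form in step. It reasoned that the ketene carbon C5 should be strongly electrophilic and that the trifluoroacetyl group on C4 should deplete the chain further. The aldehyde oxygen O9 should be the natural nucleophile, so C5-O9 should lead and should be short at the transition state. The forecaster thought that O7-C10 would lag and stay long because the carbonyl oxygen O7 would be a weak nucleophile. The forecaster reasoned that the pull of the trifluoroacetyl group and the reactivity of the ketene carbon should keep the barrier down. The forecaster concluded that one bond leading and one trailing would make a central transition state.

What does the saddle point look like once the calculation has located it? At the ketene carbon, the optimised structure has a C5-O9 distance of 1.97 Å at the transition state. The forecast of 1.85 Å for C5-O9 is 0.12 Å shorter than the calculated value and counts as a hit. At the carbonyl oxygen of the chain, the same structure has an O7-C10 distance of 2.26 Å. The forecast of 2.30 Å for O7-C10 is 0.04 Å longer than the calculated value and counts as a hit. Set beside these are an O7-C10 distance of 1.44 Å at the product end of the path and a C5-O9 distance of 1.38 Å.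

Distances alone leave open what the electrons have done, and bond orders come next. For these numbers, the charges are IAO charges and the bond orders are of Wiberg's kind, in the IAO basis, at B3LYP-D3(BJ)/def2-SVP. Along the chain of partner A, the calculation has a bond order of 1.62 for O7-C4 at the transition state, a bond order of 1.24 for C4-C6 and a bond order of 1.40 for C6-C5. Outside that chain stands a bond order of 2.04 for O2-C5, and partner B contributes a bond order of 1.69 for C10-O9. The two new bonds carry a bond order of 0.13 for O7-C10 and a bond order of 0.28 for C5-O9. O7-C10 stands at 14% of its change in bond order, and C5-O9 stands at 28% of its change in bond order. On average the two forming bonds stand at 21% of their change in bond order. The step as a whole is assigned a synchronicity of 0.66 at the transition state. Concerning the position of the saddle point on the path, the blind forecast that the transition state would be central does not hold: this is an early transition state.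

How high is the climb, and what goes into it? Here a convention is needed: barriers are counted from the complex of the two partners; unless something else is named they are given in electronic energy, in the gas phase, at ωB97M-V/def2-TZVP//B3LYP-D3(BJ)/def2-SVP. Reshaping the chain-bearing molecule costs 15.0 kcal/mol of electronic energy to distort partner A into its transition-state shape at B3LYP-D3(BJ)/def2-SVP in the gas phase. Beside it stands 2.1 kcal/mol of electronic energy to distort partner B into its transition-state shape at B3LYP-D3(BJ)/def2-SVP in the gas phase. The contact between the two then contributes an electronic interaction energy of -18.7 kcal/mol between the two distorted partners at the transition state at B3LYP-D3(BJ)/def2-SVP in the gas phase. Across the whole step, the calculation arrives at a -23.4 kcal/mol reaction energy in electronic energy between the minima at the two ends of the path at ωB97M-V/def2-TZVP//B3LYP-D3(BJ)/def2-SVP in the gas phase. The climb itself comes out as a barrier of 8.8 kcal/mol in electronic energy above the complex of the two partners at ωB97M-V/def2-TZVP//B3LYP-D3(BJ)/def2-SVP in the gas phase. The blind forecast of 12.0 kcal/mol for the barrier in electronic energy above the complex of the two partners at ωB97M-V/def2-TZVP//B3LYP-D3(BJ)/def2-SVP in the gas phase lies 3.2 kcal/mol over the calculated value.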